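Let us start with what stands where in `C[N-:1][N+:9]#[C:6]c1ccccc1.Cl[C:4]#[CH:3]>>C[n:1]1[n:9][c:6](-c2ccccc2)[cH:3][c:4]1Cl`. C6 carries the phenyl group and is triply bonded to N9, which bears the formal positive charge. N1 is bonded to N9, carries the methyl group and bears the formal negative charge. In the alkyne, C4 carries the chlorine and C3 carries the hydrogen, with a triple bond between them.

As drawn, from left to right, this step is a 1,3-dipolar cycloaddition of a nitrile imine to an alkyne.

Reading across the arrow, we see C6-C3 form and N1-C4 form, so two new bonds tie the two molecules together. The drawn product has a ring of five atoms, with the phenyl group on C6 and the chlorine on C4.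

From the structures alone one would expect a low barrier. The forecaster reasoned that the dipole would be reactive and high in energy. The forecaster argued that the chlorine should give the alkyne a low-lying empty orbital, so the frontier-orbital gap should be small. The reaction energy should be strongly negative. The forecaster reasoned that two pi bonds would be traded for two sigma bonds. The high-energy dipole would be consumed and an aromatic heterocycle would form. The forecaster judged that the lost conjugation between the phenyl group and the dipole would be a small offset.

Now we turn to the calculation, and it helps to fix one convention: unless something else is named, barriers are counted from the complex of the two partners and given in electronic energy, in the gas phase, at ωB97M-V/def2-TZVP//B3LYP-D3(BJ)/def2-SVP.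

How high is the saddle point? The calculation finds a 10.9 kcal/mol barrier in electronic energy above the complex of the two partners at ωB97M-V/def2-TZVP//B3LYP-D3(BJ)/def2-SVP in the gas phase. The blind forecast of 13.0 kcal/mol for the barrier in electronic energy above the complex of the two partners at ωB97M-V/def2-TZVP//B3LYP-D3(BJ)/def2-SVP in the gas phase came out 2.1 kcal/mol too high.

That number is a bare electronic energy, and we can now walk through the other kinds of energy, one at a time. Zero-point energy is the first stop, where we write a 10.9 kcal/mol barrier in electronic energy with zero-point energy above the complex of the two partners at ωB97M-V/def2-TZVP//B3LYP-D3(BJ)/def2-SVP in the gas phase. Enthalpy gives a 10.0 kcal/mol barrier in enthalpy above the complex of the two partners at ωB97M-V/def2-TZVP//B3LYP-D3(BJ)/def2-SVP in the gas phase.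

The next quantity is the one that transition state theory places in the exponent of the rate constant. For this step we write a 14.1 kcal/mol barrier in free energy (harmonic, 1 atm) above the complex of the two partners at ωB97M-V/def2-TZVP//B3LYP-D3(BJ)/def2-SVP in the gas phase. At B3LYP-D3(BJ)/def2-SVP in the gas phase, free energy (harmonic, 1 atm) in place of electronic energy raises the barrier, counted from the complex of the two partners, by 3.2 kcal/mol. The treatment of the low modes brings us to a 12.5 kcal/mol barrier in free energy (low modes after Grimme, 1 atm) above the complex of the two partners at ωB97M-V/def2-TZVP//B3LYP-D3(BJ)/def2-SVP in the gas phase. The standard state is the remaining choice, and here we have a 14.1 kcal/mol barrier in free energy (harmonic, 1 M) above the complex of the two partners at ωB97M-V/def2-TZVP//B3LYP-D3(BJ)/def2-SVP in the gas phase. The Grimme treatment at that standard state has a 12.5 kcal/mol barrier in free energy (low modes after Grimme, 1 M) above the complex of the two partners at ωB97M-V/def2-TZVP//B3LYP-D3(BJ)/def2-SVP in the gas phase.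

Now to where the step leads. The step has a reaction energy of -112.8 kcal/mol in electronic energy between the minima at the two ends of the path at B3LYP-D3(BJ)/def2-SVP in the gas phase. It also has a reaction energy of -116.4 kcal/mol in electronic energy between the minima at the two ends of the path at ωB97M-V/def2-TZVP//B3LYP-D3(BJ)/def2-SVP in the gas phase. The blind forecast of -77.0 kcal/mol for the reaction energy in electronic energy between the minima at the two ends of the path at ωB97M-V/def2-TZVP//B3LYP-D3(BJ)/def2-SVP in the gas phase came out 39.4 kcal/mol too high.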